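`CC[C:7]#[N+:8][CH2-:5].CCS[CH:6]=[CH2:2]`

The bonds to be made are C7-C2 and C5-C6, in the reaction `CC[C:7]#[N+:8][CH2-:5].CCS[CH:6]=[CH2:2]>>CCS[C@@H:6]1[CH2:5][N:8]=[C:7](CC)[CH2:2]1`. The step drawn here, read from left to right, is a 1,3-dipolar cycloaddition of a nitrile ylide to an alkene. On the left stand two molecules. One is the nitrile ylide `[CH2-:5][N+:8]#[C:7]CC`: C7 carries an ethyl group and is joined by a triple bond to N8, which bears a formal positive charge, and N8 is joined to the methylene carbon C5, which bears a formal negative charge. The other, `[CH2:2]=[CH:6]SCC`, is ethyl vinyl sulfide: C2 is the terminal methylene carbon of the alkene, and C6, at the other end of the double bond, carries one hydrogen and the sulfur atom with its ethyl group. On the right stands one molecule, `CCS[C@@H:6]1[CH2:5][N:8]=[C:7](CC)[CH2:2]1`, a five-membered ring of one nitrogen atom and four carbon atoms. The new bond C7-C2 joins the ethyl-bearing carbon of the ylide to the terminal carbon of the alkene, and the new bond C5-C6 joins the methylene carbon of the ylide to the sulfur-bearing carbon. No bond is drawn as gone entirely: C2-C6 drops to a single bond, and the carbon-nitrogen triple bond of the ylide appears as a double bond in the ring. The product carries no formal charge. In the product C6 is a stereocentre, drawn with one configuration. The geometries come from B3LYP-D3(BJ)/def2-SVP and stay the same at both levels; a reaction energy is the difference between the separate, relaxed molecules of the two sides; the comparison is of electronic energies in the gas phase. From B3LYP/def2-SVP to B3LYP-D3(BJ)/def2-SVP this step's reaction energy goes from -61.7 kcal/mol to -71.4 kcal/mol; the shift is -9.7 kcal/mol. Within the class, over 262 counted steps, the median shift is -7.4 kcal/mol, with eight of ten between -9.0 kcal/mol and -6.1 kcal/mol; among those counted, this step lies under that span. With a further step of this class in hand, the reaction energy at B3LYP-D3(BJ)/def2-SVP is estimated as the one at B3LYP/def2-SVP less 7.4 kcal/mol, usually to within 1.6 kcal/mol, as far as that span reaches from the median; that margin is on the change of level alone. Worked on this step, -61.7 kcal/mol less 7.4 kcal/mol makes -69.1 kcal/mol; the calculation at B3LYP-D3(BJ)/def2-SVP has -71.4 kcal/mol; the difference, 2.3 kcal/mol, is outside the margin.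

How often such an estimate holds was counted on some computed cases of the class; for further cases it may hold less often.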